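A: Start with the bonds. In `[H]/[N:4]=[CH:8]/[C:9](C)(C)[C:7](C)(N)[OH:6]` the hydroxyl hydrogen H6 has to leave O6, so O6-H6 breaks. N4-H6 forms at the imine nitrogen. The carbon-carbon bond C7-C9 breaks, and the molecule comes apart into two fragments.

B: Which fragments, and what happens to the bonds that stay?

A: One fragment is `C[C:9](C)=[CH:8][NH2:4]`, the other is `C[C:7](N)=[O:6]`. C7-O6 rises to a double bond. C9-C8 rises to a double bond as well. N4-C8 drops to a single bond.

B: Trace the atoms for me: H6, O6, C7, C9, C8, N4, and back to H6. What does that make at the saddle point?

A: There the reacting atoms form a ring of six atoms. The whole change is drawn as one step: `[H]/[N:4]=[CH:8]/[C:9](C)(C)[C:7](C)(N)[OH:6]>>C[C:9](C)=[CH:8][NH2:4].C[C:7](N)=[O:6]`.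

B: Then the question is how high the barrier stands, and how the number depends on the level that is asked. Where were the structures found?

A: The saddle point and the minima on both sides were optimised at B3LYP-D3(BJ)/def2-SVP; every other level is a single point on those structures. On conventions: energies are given in electronic energy at B3LYP-D3(BJ)/def2-SVP in the gas phase, unless something else is named, and a barrier is counted from the minimum at the reactant end of the path.

B: Begin with the dispersion term, as it is part of the geometry's own level. What does it do to the barrier?

A: The calculation finds that at B3LYP-D3(BJ)/def2-SVP, in electronic energy, the D3(BJ) dispersion term moves the barrier, counted from the minimum at the reactant end of the path, by 0.0 kcal/mol, which counts as about the same.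

B: And the two levels with the triple-zeta basis set?

A: Taking them by name, going from B3LYP-D3(BJ)/def2-SVP to M06-2X/def2-TZVP//B3LYP-D3(BJ)/def2-SVP, in electronic energy in the gas phase, raises the barrier, counted from the minimum at the reactant end of the path, by 5.8 kcal/mol.

B: The other one?

A: In the same way, going from B3LYP-D3(BJ)/def2-SVP to ωB97M-V/def2-TZVP//B3LYP-D3(BJ)/def2-SVP, in electronic energy in the gas phase, raises the barrier, counted from the minimum at the reactant end of the path, by 7.3 kcal/mol.

B: Now the barriers themselves, in that order of levels.

A: For this saddle point, with the saddle point and the minima on both sides kept as optimised at B3LYP-D3(BJ)/def2-SVP, the barrier in electronic energy above the minimum at the reactant end of the path in the gas phase comes to 26.5 kcal/mol at B3LYP-D3(BJ)/def2-SVP, 26.5 kcal/mol at B3LYP/def2-SVP, 32.3 kcal/mol at M06-2X/def2-TZVP and 33.8 kcal/mol at ωB97M-V/def2-TZVP.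

B: What of the energy between the two ends of the path? Take the geometry's own level as the start.

A: The computed value is a -14.7 kcal/mol reaction energy in electronic energy between the minima at the two ends of the path at B3LYP-D3(BJ)/def2-SVP in the gas phase.

B: With the dispersion term left out?

A: That single point yields a -20.0 kcal/mol reaction energy in electronic energy between the minima at the two ends of the path at B3LYP/def2-SVP//B3LYP-D3(BJ)/def2-SVP in the gas phase.

B: And the remaining two?

A: One of them has a -8.3 kcal/mol reaction energy in electronic energy between the minima at the two ends of the path at M06-2X/def2-TZVP//B3LYP-D3(BJ)/def2-SVP in the gas phase.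

B: The last level?

A: It comes out with a -8.3 kcal/mol reaction energy in electronic energy between the minima at the two ends of the path at ωB97M-V/def2-TZVP//B3LYP-D3(BJ)/def2-SVP in the gas phase.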